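Which groups sit on the reacting atoms in `[CH:4]#[N+:9][CH2-:2].Clc1cccc(C[C:5]#[CH:7])c1>>Clc1cccc(C[C:5]2=[CH:7][CH2:2][N:9]=[CH:4]2)c1`? In the left partner, C4 carries one hydrogen and a triple bond to the positive N9, and C2 is a methylene end with the formal negative charge. In the alkyne, C7 carries one hydrogen, and C5 carries a methylene group that links it to a chlorophenyl ring.

The step drawn here, read from left to right, is a 1,3-dipolar cycloaddition of a nitrile ylide to an alkyne.

Which bonds must form? C4-C5 forms and C2-C7 forms. The product holds a ring of five atoms.

What should shape the climb and the energy released? The forecaster reasoned that an unactivated alkyne would offer no strong polarization to pull the barrier down. The forecaster expected the barrier to arise mainly from bending the linear dipole and distorting the alkyne. It reasoned that trading two pi bonds for two sigma bonds should release energy. It argued that relief of the unstable charge-separated dipole would add to that release.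

How high is the barrier? What follows is electronic energy at ωB97M-V/def2-TZVP on geometries from B3LYP-D3(BJ)/def2-SVP in the gas phase, with each barrier counted from the separated molecules, wherever nothing else is named. The calculation finds a 7.8 kcal/mol barrier in electronic energy above the separated molecules at ωB97M-V/def2-TZVP//B3LYP-D3(BJ)/def2-SVP in the gas phase. The blind forecast of 8.0 kcal/mol for the barrier in electronic energy above the separated molecules at ωB97M-V/def2-TZVP//B3LYP-D3(BJ)/def2-SVP in the gas phase proved 0.2 kcal/mol too high, which counts as a hit.

What does the kind of energy do to that number? Zero-point energy comes first and brings an 8.9 kcal/mol barrier in electronic energy with zero-point energy above the separated molecules at ωB97M-V/def2-TZVP//B3LYP-D3(BJ)/def2-SVP in the gas phase. The enthalpy of activation is the difference in enthalpy between the saddle point and the starting molecules, which is electronic energy with zero-point and thermal terms included. The enthalpy count stands at an 8.4 kcal/mol barrier in enthalpy above the separated molecules at ωB97M-V/def2-TZVP//B3LYP-D3(BJ)/def2-SVP in the gas phase. The free-energy count comes to a 20.6 kcal/mol barrier in free energy (harmonic, 1 atm) above the separated molecules at ωB97M-V/def2-TZVP//B3LYP-D3(BJ)/def2-SVP in the gas phase. Treating the low modes after Grimme gives a 21.3 kcal/mol barrier in free energy (low modes after Grimme, 1 atm) above the separated molecules at ωB97M-V/def2-TZVP//B3LYP-D3(BJ)/def2-SVP in the gas phase. A change of standard state brings an 18.7 kcal/mol barrier in free energy (harmonic, 1 M) above the separated molecules at ωB97M-V/def2-TZVP//B3LYP-D3(BJ)/def2-SVP in the gas phase. The same change with the Grimme treatment brings a 19.4 kcal/mol barrier in free energy (low modes after Grimme, 1 M) above the separated molecules at ωB97M-V/def2-TZVP//B3LYP-D3(BJ)/def2-SVP in the gas phase.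

From where is the climb counted? So far the zero has been the separated molecules. The complex of the two partners offers a second zero, and from it the saddle point stands at a 12.8 kcal/mol barrier in electronic energy above the complex of the two partners at ωB97M-V/def2-TZVP//B3LYP-D3(BJ)/def2-SVP in the gas phase. In free energy, the same zero gives a 15.5 kcal/mol barrier in free energy (harmonic, 1 atm) above the complex of the two partners at ωB97M-V/def2-TZVP//B3LYP-D3(BJ)/def2-SVP in the gas phase.

Where does the step lead? The path ends in a -90.4 kcal/mol reaction energy in electronic energy between the minima at the two ends of the path at ωB97M-V/def2-TZVP//B3LYP-D3(BJ)/def2-SVP in the gas phase. The calculation also has a -86.4 kcal/mol reaction energy in electronic energy between the minima at the two ends of the path at B3LYP-D3(BJ)/def2-SVP in the gas phase. The separate molecules yield a -95.7 kcal/mol reaction energy in electronic energy between the separate, relaxed molecules of the two sides at ωB97M-V/def2-TZVP//B3LYP-D3(BJ)/def2-SVP in the gas phase. The blind forecast of -75.0 kcal/mol for the reaction energy in electronic energy between the separate, relaxed molecules of the two sides at ωB97M-V/def2-TZVP//B3LYP-D3(BJ)/def2-SVP in the gas phase proved 20.7 kcal/mol too high.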